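`[H]/N=[C:9](/C)[NH2:1].N/[N:3]=[CH:4]\N`

The structures as drawn place a methyl group and an imino group on C9 beside its amino nitrogen N1, and an amino group on each of C4 and N3, the two ends of a carbon-nitrogen double bond: `[H]/N=[C:9](/C)[NH2:1].N/[N:3]=[CH:4]\N>>[H]/N=[C:9](/C)[C@@H:4](N)[N:3](N)[NH2:1]`. The steps of one class all share one pattern of changing bonds between the same elements; in this step a carbon-carbon bond forms, a nitrogen-nitrogen bond forms, a carbon-nitrogen bond breaks and a carbon-nitrogen double bond becomes a single bond; the members are steps that start from two molecules, taken from a public data set and computed anew. The sorting looks at the changing bonds and at which of them share an atom, at nothing beyond in the molecules; the members hold up to 10 non-hydrogen atoms. One molecule is acetamidine, with C9 as its central carbon, bonded to both nitrogens and to the methyl carbon. The other is the hydrazone of formamide, in which C4 bears the one hydrogen on carbon. Two bonds form and one breaks: C9-C4 forms between the two carbons, N1-N3 forms between the amino nitrogen of the amidine and the imine nitrogen of the hydrazone, and C9-N1 breaks. C4-N3 drops to a single bond. At the saddle point the reacting atoms C9, C4, N3 and N1 form a ring of four atoms. New in the product is a carbon-carbon link that makes C4 a stereocentre with four different substituents, and a chain of three nitrogens centred on N3, which bears C4 and two amino groups, one of them N1. The geometries come from B3LYP-D3(BJ)/def2-SVP; the barriers, electronic energies in the gas phase, count from the separated molecules. This step's barrier is 79.1 kcal/mol at M06-2X/def2-TZVP and 76.5 kcal/mol at ωB97M-V/def2-TZVP: it moves by -2.6 kcal/mol. Over 44 steps of the class, computed alike, that change has a median of -1.7 kcal/mol; its middle eight tenths run from -2.5 kcal/mol to -0.9 kcal/mol: this step lies under the lower end of that span. For a next step computed alike expect the barrier at ωB97M-V/def2-TZVP within 0.8 kcal/mol of its barrier at M06-2X/def2-TZVP plus the class's median: the sum lay that near in eight of ten or more of the steps counted. Two distances for this step: 2.6 kcal/mol between its barriers at M06-2X/def2-TZVP and at ωB97M-V/def2-TZVP as they stand, 0.9 kcal/mol once the median is added (77.4 kcal/mol): the latter is outside the allowance. This step is itself among the 44 steps counted.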